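Start with the drawing: `CC[C:6]#[N+:8][CH2-:3].CCC[C:1]#[C:7]C>>CCC[C:1]1=[C:7](C)[C:6](CC)=[N:8][CH2:3]1`. C6 carries an ethyl group and a triple bond to N8, which bears the formal positive charge. N8 is joined to C3, a methylene end with the formal negative charge. In the alkyne, C1 carries a propyl group and C7 a methyl group. Two bonds form, C6-C7 and C3-C1, and a five-membered ring closes. As drawn, from left to right, this step is a 1,3-dipolar cycloaddition of a nitrile ylide to an alkyne.

What should such a pair have to climb? The forecaster argued that the ylide was a high-energy dipole with a small gap between its frontier orbitals. Alkyl groups alone should leave the empty orbital of the alkyne unlowered and the triple bond unpolarized. That should put the barrier somewhat above that of an alkyne with an electron-withdrawing group, but the ylide's own reactivity should keep it down. And what should the step release? The forecaster reasoned that a weak pi bond and a charge-separated ylide would be traded for two new carbon-carbon sigma bonds and a ring with its two double bonds in conjugation. It thought that the alkyl groups on that ring would stabilize both double bonds further.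

Before any of this can be tested, one thing must be settled: which energy, counted from where? Here the level is ωB97M-V/def2-TZVP//B3LYP-D3(BJ)/def2-SVP in the gas phase, energies are told in electronic energy and a barrier is measured from the separated molecules, save where something else is named.

How high, then, is the saddle point? The calculation finds a barrier that comes to 11.4 kcal/mol above the separated molecules, in electronic energy at ωB97M-V/def2-TZVP//B3LYP-D3(BJ)/def2-SVP in the gas phase. The blind forecast of 10.0 kcal/mol for the barrier in electronic energy above the separated molecules at ωB97M-V/def2-TZVP//B3LYP-D3(BJ)/def2-SVP in the gas phase proved 1.4 kcal/mol too low, which counts as a hit.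

Is a bare electronic number enough? Zero-point energy is the vibrational energy that a molecule retains even in its lowest state. With that term in, the figure is a barrier that comes to 12.1 kcal/mol above the separated molecules, in electronic energy with zero-point energy at ωB97M-V/def2-TZVP//B3LYP-D3(BJ)/def2-SVP in the gas phase. What of enthalpy? Here the saddle point sits at a barrier that comes to 11.9 kcal/mol above the separated molecules, in enthalpy at ωB97M-V/def2-TZVP//B3LYP-D3(BJ)/def2-SVP in the gas phase. Free energy is the next question, and the harmonic treatment answers with a barrier that comes to 24.7 kcal/mol above the separated molecules, in free energy (harmonic, 1 atm) at ωB97M-V/def2-TZVP//B3LYP-D3(BJ)/def2-SVP in the gas phase. Treated after Grimme, the low modes yield a barrier that comes to 25.3 kcal/mol above the separated molecules, in free energy (low modes after Grimme, 1 atm) at ωB97M-V/def2-TZVP//B3LYP-D3(BJ)/def2-SVP in the gas phase. Does the standard state matter as well? In the harmonic treatment, the molar standard state yields a barrier that comes to 22.9 kcal/mol above the separated molecules, in free energy (harmonic, 1 M) at ωB97M-V/def2-TZVP//B3LYP-D3(BJ)/def2-SVP in the gas phase. With the low modes after Grimme, that standard state leaves a barrier that comes to 23.4 kcal/mol above the separated molecules, in free energy (low modes after Grimme, 1 M) at ωB97M-V/def2-TZVP//B3LYP-D3(BJ)/def2-SVP in the gas phase.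

Where does the step lead? The path ends at a reaction energy that comes to -87.5 kcal/mol between the minima at the two ends of the path, in electronic energy at ωB97M-V/def2-TZVP//B3LYP-D3(BJ)/def2-SVP in the gas phase. A second method reports a reaction energy that comes to -82.2 kcal/mol between the minima at the two ends of the path, in electronic energy at B3LYP-D3(BJ)/def2-SVP in the gas phase. Separate molecules give a reaction energy that comes to -94.3 kcal/mol between the separate, relaxed molecules of the two sides, in electronic energy at ωB97M-V/def2-TZVP//B3LYP-D3(BJ)/def2-SVP in the gas phase. The blind forecast of -68.0 kcal/mol for the reaction energy in electronic energy between the separate, relaxed molecules of the two sides at ωB97M-V/def2-TZVP//B3LYP-D3(BJ)/def2-SVP in the gas phase proved 26.3 kcal/mol too high.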